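`CC(=O)c1ccc(-[c:2]2[n:5][s:3][c:8](=O)[o:4]2)cc1`

C2 of the five-membered ring bears the aryl ring with its para-acetyl group and is bonded to N5 and O4. C8 carries an exocyclic carbonyl oxygen and sits between O4 and S3, and S3 is joined to N5. The step as drawn is `CC(=O)c1ccc(-[c:2]2[n:5][s:3][c:8](=O)[o:4]2)cc1>>CC(=O)c1ccc([C:2]#[N+:5][S-:3])cc1.O=[C:8]=[O:4]`. The step drawn here, read from left to right, is a loss of carbon dioxide from a 1,3,4-oxathiazol-2-one to a nitrile sulfide. Two bonds break, C2-O4 and S3-C8. On the right-hand side C2-N5 is drawn as a triple bond, and C8-O4 is drawn as a double bond in carbon dioxide.

From these structures the forecaster expected the ring to come apart in one continuous motion with no intermediate. It reasoned that C2-O4 would stretch first, and that C2 would take on nitrilium-like character with help from the aryl ring and the lone pair on N5. The negative charge should then spread over O4, the carbonyl oxygen and S3. A first stretch of S3-C8 would demand an acylium-like C8, which the forecaster judged far less comfortable. The forecaster concluded that S3-C8 would follow. The forecaster argued that the para-acetyl group would disfavour cationic character at C2 and would raise the barrier a little. The forecaster assumed a step close to thermoneutral, and it reasoned that both bonds would have to stretch substantially before the new pi systems locked in. The forecaster concluded that the transition state should sit midway along the path.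

Following the path needs its conventions. Unless something else is named, an energy here is an electronic energy at B3LYP-D3(BJ)/def2-SVP in the gas phase, and a barrier is counted from the minimum at the reactant end of the path. Bond orders are Wiberg bond orders in the IAO basis. On the climb, attention goes to C2-O4 and S3-C8: at 23% of the stretch of the path in which the bonds change the electronic energy at B3LYP-D3(BJ)/def2-SVP in the gas phase is 23.3 kcal/mol above the minimum at the reactant end of the path, with C2-O4 at 1.72 Å (bond order 0.68), S3-C8 at 2.00 Å (0.80).

Where does the transition state lie? The transition state comes at 49% of the stretch of the path in which the bonds change. How high is that saddle point? The calculation gives a barrier of 42.1 kcal/mol in electronic energy above the minimum at the reactant end of the path at ωB97M-V/def2-TZVP//B3LYP-D3(BJ)/def2-SVP in the gas phase. Beside it stands a barrier of 34.1 kcal/mol in electronic energy above the minimum at the reactant end of the path at B3LYP-D3(BJ)/def2-SVP in the gas phase. The blind forecast of 33.0 kcal/mol for the barrier in electronic energy above the minimum at the reactant end of the path at B3LYP-D3(BJ)/def2-SVP in the gas phase lies 1.1 kcal/mol under the calculated value and counts as a hit.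

Now the two breaking bonds at that same point. At the transition state, S3-C8 is less advanced than C2-O4. C2-O4 is half changed at 33% of the stretch of the path in which the bonds change, and S3-C8 is half changed at 48% of that stretch. As for the sequence of the two bond changes, the blind forecast that C2-O4 would change before S3-C8 along the path has the numbers leaning in its favour: they put C2-O4 ahead, though not by enough on every measure for a firm call. The blind forecast that the transition state would be central does not hold: judged by how far the bond changes have come at the transition state, 62% on average (under 40% early, over 60% late), the transition state is late; the per cent of the stretch says where it lies on the way, which is another measure. Then the profile as a whole: the blind forecast that the path would run in one stage holds: the path has a single stage.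

On the descent, C2-O4 and S3-C8 are the bonds to read again: at 96% of the stretch of the path in which the bonds change the electronic energy at B3LYP-D3(BJ)/def2-SVP in the gas phase is 20.4 kcal/mol above the minimum at the reactant end of the path, with C2-O4 at 2.45 Å (bond order 0.02), S3-C8 at 2.69 Å (0.11). The point at 96% of that stretch is not the path's end: its energy stands 12.1 kcal/mol above the minimum at the product end of the path. The calculation gives a reaction energy in electronic energy between the minima at the two ends of the path at B3LYP-D3(BJ)/def2-SVP in the gas phase that comes to 8.3 kcal/mol. At this level and between these minima, the step is more uphill than the nearly thermoneutral one that the forecaster assumed. B3LYP-D3(BJ)/def2-SVP puts this step's reaction energy too low: on the same geometries ωB97M-V/def2-TZVP gives +17.7 kcal/mol.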